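`C[Si](C)(C)[C@@H:6]1[CH:2]=[CH:1][C:8]1=O`

The bonds to break and make, all among C8, C6, C1 and C2, can be read straight off this drawing: `C[Si](C)(C)[C@@H:6]1[CH:2]=[CH:1][C:8]1=O>>C[Si](C)(C)/[CH:6]=[CH:2]\[CH:1]=[C:8]=O`. As drawn, from left to right, this step is an electrocyclic ring opening of a cyclobutenone to a vinylketene. The reactant is a four-membered ring of four carbons. C8 carries the ketone oxygen and is bonded to C1; C1 and C2 share the one carbon-carbon double bond of the ring; C6 is bonded to C2 and closes the ring back to C8. C6 is the one saturated carbon in the ring. It carries a hydrogen and a trimethylsilyl group, and it is a stereocentre as drawn. C1 and C2 carry one hydrogen each, and C8 carries none. The silicon stands directly on C6, so the silyl group is attached at one end of the bond that has to go. That bond is C8-C6, the ring bond between the carbonyl carbon and the silyl-bearing carbon, and it breaks. The other changes all lie along the existing carbon chain: C8-C1 rises to a double bond, C2-C6 rises to a double bond, and C1-C2 drops to a single bond. What is new in the product is an open chain of four carbons ending in a ketene: C8 now bears two double bonds, one to oxygen and one to C1. C6 now bears the silyl group and a hydrogen on a double bond, and its stereocentre is gone. As drawn, the silyl group and C1 stand on the same side of the new C2-C6 double bond. Reactant and product are isomers: every atom of one is present in the other. Electronic energies in the gas phase, barriers from the reactant at its lowest located minimum; both levels on geometries from B3LYP-D3(BJ)/def2-SVP. This step's barrier reads 23.0 kcal/mol at M06-2X/def2-TZVP and 23.5 kcal/mol at ωB97M-V/def2-TZVP, a move by +0.5 kcal/mol. Over 578 steps of the class, computed alike, that change has a median of +0.8 kcal/mol; its middle eight tenths run from +0.4 kcal/mol to +1.2 kcal/mol: this step lies inside that span. Add the class's median to a barrier at M06-2X/def2-TZVP: in eight of ten or more of these steps the sum lay within 0.4 kcal/mol of the barrier at ωB97M-V/def2-TZVP; on a next step of the class allow for as much. For this step too the sum came within the allowance: 23.8 kcal/mol, 0.3 kcal/mol from its barrier at ωB97M-V/def2-TZVP.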